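`CC[O:2][C:8]1(CC2CCCC2)[N:4]=[N:9]1`

Two bonds have to be broken, C8-N4 and C8-N9, and no atom has to gain a new bonding partner in `CC[O:2][C:8]1(CC2CCCC2)[N:4]=[N:9]1>>CC[O:2][C:8]CC1CCCC1.[N:4]#[N:9]`. The step drawn here, read from left to right, is a loss of dinitrogen from a diazirine to a carbene. The reactant is a three-membered ring of C8, N4 and N9, in which N4 and N9 are joined by a double bond and each is bound to C8. C8-N4 and C8-N9 are both drawn as single bonds, and neither nitrogen carries a substituent. C8 is a quaternary ring carbon: beyond its two ring bonds, it bears O2 of an ethoxy group and the methylene carbon of a cyclopentylmethyl group. No atom carries a formal charge. Cleavage of the two ring bonds at C8 opens the ring and sets N4 and N9 free as a separate molecule, dinitrogen, in which N4-N9 rises to a triple bond. The other product is the carbene, whose C8 now bears just two substituents, O2 and the methylene carbon. Electronic energies in the gas phase, barriers from the reactant at its lowest located minimum; both levels on geometries from B3LYP-D3(BJ)/def2-SVP. 27.8 kcal/mol at B3LYP/def2-SVP, 27.1 kcal/mol at B3LYP-D3(BJ)/def2-SVP: this step's barrier moves by -0.7 kcal/mol between the two. Among the 106 steps of its class computed alike the median move is -0.3 kcal/mol; between -0.8 kcal/mol and +0.6 kcal/mol lie eight of ten: this step lies inside that span. In the median the class hardly moves, by -0.3 kcal/mol: what matters is the allowance; what carries over to a next step computed alike is the barrier at B3LYP/def2-SVP plus the class's median, with an allowance of 0.9 kcal/mol, as an estimate of the barrier at B3LYP-D3(BJ)/def2-SVP: it held in eight of ten or more of these steps. If nothing is added, this step's barrier at B3LYP/def2-SVP is 0.7 kcal/mol off the one at B3LYP-D3(BJ)/def2-SVP; the class's median added gives a sum of 27.5 kcal/mol, 0.4 kcal/mol away: within the allowance. This step belongs to the 106 steps counted.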